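`C[Si](C)(C)C[C@H:8]1[CH:3]=[N:6][CH2:7]1`

The trimethylsilylmethyl group sits on C8 of `C[Si](C)(C)C[C@H:8]1[CH:3]=[N:6][CH2:7]1`, joined to that atom through its methylene carbon. C8 also bears one hydrogen and is the one stereocentre of the molecule. The other ring atoms carry hydrogens alone: C3 bears one, C7 bears two, and N6 bears none.

The reaction as drawn is `C[Si](C)(C)C[C@H:8]1[CH:3]=[N:6][CH2:7]1>>C[Si](C)(C)C/[CH:8]=[CH:3]/[N:6]=[CH2:7]`.

The step drawn here, read from left to right, is a four-electron ring opening of a 1-azetine.

What does the ring of the reactant contain? It has four members: C8, C3, N6 and C7, in that order around the ring. A double bond joins C3 and N6. Single bonds join N6 to C7, C7 to C8, and C8 to C3. The silicon atom stands outside the ring, one methylene carbon away from C8, with its three methyl groups.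

Which connection is lost? C8-C7 breaks, and the ring opens at that bond. C7 and C8, neighbours in the reactant, are then joined only through C3 and N6. This is the one bond marked to break, and no atom pair gains a new connection.

What is new in the product, `C[Si](C)(C)C/[CH:8]=[CH:3]/[N:6]=[CH2:7]`? It is an open chain. C8-C3 rises to a double bond, drawn trans, with the trimethylsilylmethyl group on C8 and N6 on C3 on opposite sides. N6-C7 rises to a double bond, which makes C7 a methylene end. C3-N6 drops to a single bond. C8 bears its hydrogen and the trimethylsilylmethyl group, and it is a stereocentre no longer.

Both barriers are electronic energies in the gas phase, counted from the reactant at its lowest located minimum, on geometries from B3LYP-D3(BJ)/def2-SVP.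

At B3LYP-D3(BJ)/def2-SVP this step's barrier is 30.1 kcal/mol, at B3LYP-D3(BJ)/def2-TZVP 28.8 kcal/mol: a move by -1.3 kcal/mol.

In its class, 328 steps computed alike, the same change comes to -1.3 kcal/mol in the median and to between -1.7 kcal/mol and -0.7 kcal/mol in eight of ten: this step lies inside that span.

The barrier at B3LYP-D3(BJ)/def2-SVP with the class's median added came within 0.6 kcal/mol of the barrier at B3LYP-D3(BJ)/def2-TZVP in eight of ten or more of these steps: allow for as much on a next step of the class.

For this step the sum is 28.8 kcal/mol and the barrier at B3LYP-D3(BJ)/def2-TZVP 28.8 kcal/mol: 0.0 kcal/mol apart, within the allowance.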